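The reactant end of the path holds the nitrile imine `CC(=O)c1ccc(C#[N+][N-]C=C(C)C)cc1`, and the reaction as drawn, with labels on the reacting atoms, is `CC(=O)c1ccc([C:3]#[N+:10][N-:8]/[CH:1]=[C:5](/C)[CH3:7])cc1>>CC(=O)c1ccc(/[CH:3]=[N:10]/[N:8]=[CH:1]\[C:5](C)=[CH2:7])cc1`. As drawn, from left to right, this step is a [1,6] shift of hydrogen from a methyl group, cis to the dipole on the far carbon of the vinyl group, to the nitrile carbon of an N-vinyl nitrile imine, giving an azine. This shift is one of two rival steps of this nitrile imine, and this calculation does not show it to beat the other, ring closure to a 4H-pyrazole.

In the drawing of the reactant, C3 carries a benzene ring with an acetyl group para to it and is joined by a triple bond to N10. N10 bears the formal positive charge and is bonded to N8, which bears the formal negative charge. N8 is bonded to C1, C1 is joined by a double bond to C5, and C5 carries two methyl groups, one of them C7 with its hydrogen H7. The chain from C3 to C7 runs through N10, N8, C1 and C5.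

In the product as drawn, `[CH2:7]=[C:5](C)/[CH:1]=[N:8]\[N:10]=[CH:3]\c1ccc(C(C)=O)cc1`, the former H7 stands on C3: H7-C3 forms and H7-C7 breaks. The rest of the chain is redrawn with it. C7-C5 rises to a double bond, C1-N8 rises to a double bond, and C5-C1 drops to a single bond, while N10-C3 is drawn as a double bond in place of the triple bond. The unlabelled methyl group on C5 stays a methyl group, and the ring with its acetyl group is drawn alike on both sides.

The drawing leaves open what this shift costs in energy and where the bonds stand at the top of the path. The level is B3LYP-D3(BJ)/def2-SVP in the gas phase, the energies are given in electronic energy and a barrier is counted from the minimum at the reactant end of the path, unless something else is named. Bond orders are Wiberg bond orders in the IAO basis. Along the path the bonds change in one stage.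

The atom to follow is H7, which passes from C7 to C3. For H7 and these two carbons, 49% of the way along the stretch of the path in which the bonds change, the electronic energy at B3LYP-D3(BJ)/def2-SVP in the gas phase lies 22.2 kcal/mol above the minimum at the reactant end of the path; H7-C3 measures 1.43 Å (bond order 0.37), H7-C7 measures 1.30 Å (0.56). Where does the transition state lie? The transition state comes at 51% of the stretch of the path in which the bonds change. How high does the path go? The climb to that saddle point comes out as a 22.4 kcal/mol barrier above the minimum at the reactant end of the path, in electronic energy at B3LYP-D3(BJ)/def2-SVP in the gas phase. Beside it stands a 22.4 kcal/mol barrier above the minimum at the reactant end of the path, in electronic energy at ωB97M-V/def2-TZVP//B3LYP-D3(BJ)/def2-SVP in the gas phase. How far have H7-C3 and H7-C7 changed at the transition state? The two forming and breaking bonds have made 47% of their change in bond order at the transition state, on average: by that measure (under 40% early, over 60% late) it is central; where it lies on the way, in per cent of the stretch, is another measure.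

Then, for H7, C3 and C7 once more, 74% of the way along the stretch of the path in which the bonds change, the electronic energy at B3LYP-D3(BJ)/def2-SVP in the gas phase lies 13.1 kcal/mol above the minimum at the reactant end of the path; H7-C3 measures 1.12 Å (bond order 0.79), H7-C7 measures 1.73 Å (0.12). The point at 74% of that stretch is not the path's end: its energy stands 36.1 kcal/mol above the minimum at the product end of the path. The step has a reaction energy that comes to -23.0 kcal/mol between the minima at the two ends of the path, in electronic energy at B3LYP-D3(BJ)/def2-SVP in the gas phase. This step's reaction energy is better taken from ωB97M-V/def2-TZVP, which on the same geometries gives -30.0 kcal/mol.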